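`CC[N:7]=[N+:9]=[N-:1].CCOC(=O)C[C:5]#[CH:6]>>CCOC(=O)C[c:5]1[n:1][n:9][n:7](CC)[cH:6]1`

`CC[N:7]=[N+:9]=[N-:1].COC(=O)CC[C:5]#[CH:6]>>CC[n:7]1[n:9][n:1][c:5](CCC(=O)OC)[cH:6]1`

The two reactions shown share their class: either one, taken from left to right as drawn, is a 1,3-dipolar cycloaddition of an azide to an alkyne.

One group separates the two structures: an ethoxycarbonyl group in the ethoxycarbonyl member, a (methoxycarbonyl)methyl group in the (methoxycarbonyl)methyl member. On the left-hand side of each reaction stand two molecules: ethyl azide, with its ethyl group on N7 and the chain N7, N9, N1, and a terminal alkyne whose triple bond joins C5 to C6, with the hydrogen on C6. On the right-hand side stands one molecule, built on a ring of five atoms in the sequence N7, N9, N1, C5, C6. Two bonds are new on that side, the same in both members: N7-C6 and N1-C5. The formal charges on N9 and N1 are gone, as is the triple bond between C5 and C6; these two carbons remain neighbours in the ring, and N7, N9 and N1 remain neighbours in their chain. On each side of both reactions the changed group is attached to a methylene carbon, and that methylene is attached to C5: the group stands one atom removed from C5, further off than a neighbour of it.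

Only the level changes; the reaction energies stay electronic and in the gas phase; either member's reaction energy is a difference between the separate, relaxed molecules of the two sides: right-hand side less left-hand side; at neither level is a structure relaxed again: reactants and products stand as optimised at B3LYP-D3(BJ)/def2-SVP; reaction energies are ranked with their signs, the more negative being the lower, and not ranked at 1.0 kcal/mol or less apart.

The ethoxycarbonyl member's reaction energy at M06-2X/def2-TZVP amounts to -75.0 kcal/mol, the (methoxycarbonyl)methyl member's to -73.3 kcal/mol; the two differ by 1.7 kcal/mol, with the ethoxycarbonyl member the lower.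

At ωB97M-V/def2-TZVP, -78.3 kcal/mol is computed as the reaction energy of the ethoxycarbonyl member, -76.9 kcal/mol as that of the (methoxycarbonyl)methyl member; the ethoxycarbonyl member's reaction energy is the lower of the two, by 1.4 kcal/mol.

The (methoxycarbonyl)methyl member's reaction energy less the ethoxycarbonyl member's equals the energy of an exchange on paper, in which the (methoxycarbonyl)methyl member's reaction runs forwards and the ethoxycarbonyl member's backwards.

The shifts from M06-2X/def2-TZVP to ωB97M-V/def2-TZVP are -3.3 kcal/mol (the ethoxycarbonyl member) and -3.6 kcal/mol (the (methoxycarbonyl)methyl member); the difference reads +1.7 kcal/mol at M06-2X/def2-TZVP and +1.4 kcal/mol at ωB97M-V/def2-TZVP and so changes by 0.3 kcal/mol.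

Within the class (697 counted pairs from 504 reactions), by size, reaction energies shift by 3.5 kcal/mol in the median and differences change by 0.2 kcal/mol; eight in ten differences change by no more than 0.4 kcal/mol; of 469 pairs with a lower member at M06-2X/def2-TZVP, that member is still the lower at ωB97M-V/def2-TZVP in 432, the other one in none, and the call is too close in 37; the pairs counted for the class include this pair.

Looking ahead to the next pair of this class, estimate the difference at ωB97M-V/def2-TZVP by the one at M06-2X/def2-TZVP; eight times out of ten the two lie within 0.4 kcal/mol; in 432 of the 469 ranked pairs the lower member stays the same; for a single reaction energy the median shift is 3.5 kcal/mol: at least twice a difference's 0.2 kcal/mol; the accuracy of either level is not what these counts test.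

Carried over unchanged, this pair's difference would be off by 0.3 kcal/mol, within the 0.4 kcal/mol allowed; at M06-2X/def2-TZVP as at ωB97M-V/def2-TZVP, the lower reaction energy belongs to the ethoxycarbonyl member.

How often such an estimate holds was counted on some computed cases of the class; for further cases it may hold less often.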